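`C[c:2]1[cH:9][cH:8]oc(=O)[cH:1]1.CO[C:6]#[C:7]C`

One thing differs: the methyl group on C2 of `Cc1ccoc(=O)c1` is a trifluoromethyl group in `O=c1cc(C(F)(F)F)cco1`, and the partner in both cases is `CC#COC`. As drawn, the methyl reaction is `C[c:2]1[cH:9][cH:8]oc(=O)[cH:1]1.CO[C:6]#[C:7]C>>CO[C:6]1=[C:7](C)[C@@H:8]2OC(=O)[C@H:1]1[C:2](C)=[CH:9]2` and the trifluoromethyl reaction is `O=c1o[cH:8][cH:9][c:2](C(F)(F)F)[cH:1]1.CO[C:6]#[C:7]C>>CO[C:6]1=[C:7](C)[C@@H:8]2OC(=O)[C@H:1]1[C:2](C(F)(F)F)=[CH:9]2`. Two bonds form, C1-C6 and C8-C7. C1-C2 and C9-C8 drop to single bonds, C2-C9 rises to a double bond, and the triple bond C6-C7 ends as a double bond. C2 gains no new neighbour. The varied group sits on an atom next to C1, which gains a bond, and C9 stands between C2 and C8.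

A sceptic wants several things settled here. Does a group on an atom that forms no new bond reach the barrier at all? If it does, in which direction, and by how much? Answering that takes an energy for each member. The setting, unless another is named: electronic energy, ωB97M-V/def2-TZVP//B3LYP-D3(BJ)/def2-SVP, the gas phase; a barrier is measured from the separated molecules. In the calculation, going from the trifluoromethyl member to the methyl member raises the barrier in electronic energy above the separated molecules at ωB97M-V/def2-TZVP//B3LYP-D3(BJ)/def2-SVP in the gas phase by 2.9 kcal/mol, from 21.8 kcal/mol to 24.7 kcal/mol. Does a second level give a barrier for each member too? For that reading, the calculation has it that the barrier in electronic energy above the separated molecules at B3LYP-D3(BJ)/def2-SVP in the gas phase for the methyl member, 19.9 kcal/mol, is higher than that for the trifluoromethyl member, 17.9 kcal/mol.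

A difference in height leaves open what differs at the saddle points themselves. Where on the path does each one lie? Here the transition state is early in both members. By bond order is meant the Wiberg bond order in the IAO basis, by charge the IAO charge, at B3LYP-D3(BJ)/def2-SVP.

The bond to ask about is C1-C6, which closes at the atom beside the varied group, and it has to be set against C8-C7 in each member. How do these two stand? In the optimised structures, C1-C6 and C8-C7 are about equally far along at the transition state of the trifluoromethyl member, and C8-C7 is further along than C1-C6 at the transition state of the methyl member. How evenly do the two bonds change? Put as one number, the synchronicity at the transition state of the trifluoromethyl member, 1.00, is larger than that at the transition state of the methyl member, 0.75. And what of the average progress of both bonds, and of the charges at the far end of the ring and the alkyne? The computed structures give this finding: the two members are about the same in the mean share of their change in bond order that the two forming bonds have made, the charge on C8 and the charge on C7, all at the transition state.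

Where does each step end? For the finished products, the reaction energy in electronic energy between the separate, relaxed molecules of the two sides at ωB97M-V/def2-TZVP//B3LYP-D3(BJ)/def2-SVP in the gas phase for the trifluoromethyl member, -48.3 kcal/mol, is lower than that for the methyl member, -45.0 kcal/mol.

That leaves the two ends of C1-C6. What charge sits on the alkyne carbon of this bond? On C6, the charge on C6 at the transition state of the trifluoromethyl member, 0.13 e, is more negative than that at the transition state of the methyl member, 0.16 e. And on the ring carbon beside the group? At C1, the charge on C1 at the transition state of the trifluoromethyl member, -0.18 e, is more positive than that at the transition state of the methyl member, -0.24 e. Does the charge on C1 go along with the barrier in this pair?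

In this pair the lower barrier in electronic energy above the separated molecules at ωB97M-V/def2-TZVP//B3LYP-D3(BJ)/def2-SVP in the gas phase goes with the less negative charge on C1 at the transition state.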